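The question is what barrier the step `COC(=O)c1cccc([C:4]#[N+:2][S-:9])c1.Br[C:3]#[CH:8]>>COC(=O)c1cccc(-[c:4]2[n:2][s:9][cH:8][c:3]2Br)c1` has, how long its forming bonds are at the transition state and what that transition state looks like.

At first sight the forecaster thought that the carbon-nitrogen-sulfur pi system on the left was weakly bound and that this dipole should react readily. As drawn, from left to right, this step is a 1,3-dipolar cycloaddition of a nitrile sulfide to an alkyne. Partner A is `COC(=O)c1cccc([C:4]#[N+:2][S-:9])c1`, which bears N2, C4 and S9, and partner B is `[CH:8]#[C:3]Br`, which bears C3 and C8. In partner A the aryl ring bears the methyl ester group and, meta to it, C4, which is triply bonded to N2. N2 carries the formal positive charge and is bonded to S9, which carries the formal negative charge. In partner B a triple bond joins C3, which bears the bromine, to C8, which bears the hydrogen. The bonds that form are C4-C3 and S9-C8, and N2 stays bonded to S9. The product is `COC(=O)c1cccc(-c2nscc2Br)c1`, which has a five-membered ring.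

The forecaster reasoned that closing this ring would bring a large stabilisation. It thought that the meta ester group would make the dipole a little more electrophilic and would ease the barrier slightly. It judged that the bromine would polarise the alkyne and would leave it without strong activation in either direction. The forecaster concluded that these features should keep the barrier above the encounter complex down.

For the lengths, the forecaster pictured C4 as the electrophilic end of the dipole and S9 as its soft, nucleophilic end. It assumed that C3 would carry the largest coefficient in the vacant orbital. It expected C4-C3 to be the shorter forming bond at the transition state, since that bond would link the most polarised pair of atoms. It expected S9-C8 to stay longer because sulfur is a larger atom. The forecaster concluded that the strong driving force toward the ring should place the transition state early, with both partners still largely intact.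

The calculation locates a saddle point with a single imaginary frequency of 378i cm-1. Along the path the bonds change in one stage. Of the stretching of the two forming bonds in the imaginary mode, C4-C3 makes up 79%.

The new carbon-carbon bond comes out with C4-C3 measuring 1.45 Å at the product end of the path, and the saddle point shows C4-C3 measuring 2.39 Å at the transition state. The forecast of 2.25 Å for C4-C3 is 0.14 Å shorter than the calculated value and counts as a hit.

The sulfur-carbon bond has S9-C8 measuring 1.72 Å at the product end of the path and S9-C8 measuring 2.67 Å at the transition state. The forecast of 2.45 Å for S9-C8 is 0.22 Å shorter than the calculated value.

For the look of the transition state, the measure is the progress of the bonds, and by bond order is meant the Wiberg bond order in the IAO basis, by charge the IAO charge, at B3LYP-D3(BJ)/def2-SVP. The saddle point has a bond order of 0.20 for C4-C3 at the transition state and a bond order of 0.25 for S9-C8. The multiple bonds of the two partners stand at a bond order of 2.19 for C4-N2 and a bond order of 2.59 for C3-C8. C4-C3 has covered 17% of the way to its product bond order, and S9-C8 has covered 20% of the way to its product bond order. The two forming bonds have made 18% of their change in bond order on average. The blind forecast that the transition state would be early holds: the transition state is early.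

On the frontier orbitals, the gap from the HOMO of partner B to the LUMO of partner A at B3LYP-D3(BJ)/def2-SVP, 5.2 eV, is smaller than the gap from the HOMO of partner A to the LUMO of partner B at B3LYP-D3(BJ)/def2-SVP, 5.9 eV.

Energies enter here, and what follows is electronic energy at ωB97M-V/def2-TZVP on geometries from B3LYP-D3(BJ)/def2-SVP in the gas phase wherever nothing else is named, with each barrier counted from the complex of the two partners. Reaching the saddle geometry has its cost for each partner: the electronic distortion energy of partner A at B3LYP-D3(BJ)/def2-SVP in the gas phase, 11.7 kcal/mol, is larger than that of partner B, 10.6 kcal/mol. Against this stands an electronic interaction energy of -14.9 kcal/mol between the two distorted partners at the transition state at B3LYP-D3(BJ)/def2-SVP in the gas phase. Between the two ends of the path lies a reaction energy of -84.5 kcal/mol in electronic energy between the minima at the two ends of the path at ωB97M-V/def2-TZVP//B3LYP-D3(BJ)/def2-SVP in the gas phase.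

The climb to the saddle point remains. On the geometries optimised at B3LYP-D3(BJ)/def2-SVP, the saddle point's and those of the minima on both sides, the barrier in electronic energy above the complex of the two partners in the gas phase comes to 15.7 kcal/mol at B3LYP-D3(BJ)/def2-SVP, 15.8 kcal/mol at B3LYP-D3(BJ)/def2-TZVP, 18.4 kcal/mol at M06-2X/6-31G(d), 19.2 kcal/mol at ωB97X-D/def2-TZVP and 17.4 kcal/mol at ωB97M-V/def2-TZVP. The blind forecast of 15.0 kcal/mol for the barrier in electronic energy above the complex of the two partners at ωB97M-V/def2-TZVP//B3LYP-D3(BJ)/def2-SVP in the gas phase lies 2.4 kcal/mol under the calculated value.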